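The drawn reaction `C[C:3](=[CH2:7])[C:9](F)=[CH2:4].Fc1cc(F)cc([CH:6]=[O:8])c1>>C[C:3]1=[C:9](F)[CH2:4][C@@H:6](c2cc(F)cc(F)c2)[O:8][CH2:7]1` puts a 3,5-difluorophenyl group on the aldehyde carbon C6, and the partner `[O:8]=[CH:6]C(F)F` carries a difluoromethyl group on the same carbon. In the diene `[CH2:7]=[C:3](C)[C:9](=[CH2:4])F`, C9 bears a fluorine beside C4 and C3 bears a methyl group beside C7. The methylene ends C4 and C7 close onto C6 and O8 of the aldehyde, and C4-C6 and C7-O8 are the two new bonds. In the same step C9-C3 rises to a double bond, while C4-C9, C3-C7 and C6-O8 each drop to a single bond. The product `C[C:3]1=[C:9](F)[CH2:4][C@@H:6](c2cc(F)cc(F)c2)[O:8][CH2:7]1` has a six-membered ring with one oxygen. The varied group stands on C6, an atom that gains a bond; the diene is the same in both members.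

The forecaster reasoned that the barrier would depend chiefly on how low the acceptor orbital of the carbonyl lay. The forecaster expected the two fluorines of the difluoromethyl group to pull electron density strongly and to make C6 markedly electrophilic. The forecaster judged the pull of the meta fluorines on the aryl ring to be weaker and more distant. The forecaster argued that conjugation of the ring with the carbonyl would stabilise the starting aldehyde and would be partly given up as C6 rehybridised. The forecaster concluded that the difluoromethyl member would have the lower barrier and gave an estimate of the gap between the two.

Unless the sentence names something else, read every energy as electronic energy at ωB97M-V/def2-TZVP on geometries from B3LYP-D3(BJ)/def2-SVP in the gas phase and every barrier as measured from the separated molecules. The members are compared by their exo transition states, and the endo ones are left out. The blind forecast that the difluoromethyl member would have the lower barrier holds: the barrier in electronic energy above the separated molecules at ωB97M-V/def2-TZVP//B3LYP-D3(BJ)/def2-SVP in the gas phase for the 3,5-difluorophenyl member, 25.2 kcal/mol, is higher than that for the difluoromethyl member, 18.8 kcal/mol. For the size of the gap, the blind forecast of 4.0 kcal/mol for the gap by which the difluoromethyl member would lie below the other, both barriers taken in electronic energy above the separated molecules at ωB97M-V/def2-TZVP//B3LYP-D3(BJ)/def2-SVP in the gas phase, came out 2.4 kcal/mol too small. Set member against member, the barrier in electronic energy above the separated molecules at ωB97M-V/def2-TZVP//B3LYP-D3(BJ)/def2-SVP in the gas phase of the 3,5-difluorophenyl member lies 6.4 kcal/mol above that of the difluoromethyl member.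

The transition states come next. The bond orders are of Wiberg's kind, in the IAO basis and the charges are IAO charges, at B3LYP-D3(BJ)/def2-SVP. The bond on the varied carbon is C4-C6, the first one to ask about. The two members are about the same in the share of its change in bond order that C4-C6 has made, the charge on C4, the charge on C7 and the charge on O8, all at the transition state. The new bond at the oxygen is C7-O8, and the share of its change in bond order that C7-O8 has made at the transition state of the 3,5-difluorophenyl member, 40%, is larger than that at the transition state of the difluoromethyl member, 31%. Within the difluoromethyl member, at the transition state of the difluoromethyl member, C7-O8 is less advanced than C4-C6. At the varied carbon itself, the charge on C6 at the transition state of the difluoromethyl member, 0.12 e, is more negative than that at the transition state of the 3,5-difluorophenyl member, 0.15 e. At the product end of the path, the reaction energy in electronic energy between the separate, relaxed molecules of the two sides at ωB97M-V/def2-TZVP//B3LYP-D3(BJ)/def2-SVP in the gas phase for the difluoromethyl member, -34.1 kcal/mol, is lower than that for the 3,5-difluorophenyl member, -26.0 kcal/mol. The last comparison returns to the two barriers: the barrier in electronic energy above the separated molecules at B3LYP-D3(BJ)/def2-SVP in the gas phase for the difluoromethyl member, 11.9 kcal/mol, is lower than that for the 3,5-difluorophenyl member, 20.0 kcal/mol.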